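What the forecaster had in front of it was a pair of drawn structures, `COC(O)(O)C(O)O` and `CO[C@@H](O)C(O)(O)O`, together with the four bonds that change and the method to be used; it had no geometry, no energy and no electronic quantity from any calculation. The drawings themselves say a good deal. Written with labels, the step is `C[O:3][C:7](O)(O)[CH:5](O)[OH:2]>>C[O:3][C@@H:5](O)[C:7](O)(O)[OH:2]`. C7 and C5 are neighbouring carbons joined by a single bond. In the reactant C7 carries the methoxy oxygen O3 and two hydroxyl groups, while C5 carries a hydrogen, a spectator hydroxyl group and the hydroxyl oxygen O2. In the product the two labelled oxygens have changed places. C7-O3 breaks and C5-O3 forms, which moves the methoxy group; C5-O2 breaks and C7-O2 forms, which moves the hydroxyl group the other way. The reacting atoms C7, O3, C5 and O2 make up a ring of four atoms at the transition state.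

From this the forecaster reasoned toward three things. It pictured both oxygens bridging the two carbons at the transition state. The forecaster argued that lone pairs on the spectator oxygens would support the positive charge developing on the carbon skeleton as the migrating bonds stretch. That support, it thought, should make the exchange easier than on a plain hydrocarbon backbone. The forecaster also judged that a four-centre exchange would remain costly because two bonds must be partly broken at once, and its barrier was expected to reflect both considerations. On the energy balance, the forecaster reasoned that swapping a methoxy and a hydroxyl group between the two carbons should leave reactant and product close in stability. With a nearly thermoneutral step it expected a central transition state. For O2 it expected the breaking C5-O2 and the forming C7-O2 to be of equal length there, both stretched beyond an ordinary single bond yet still bonding.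

The geometry of the optimised saddle point comes next, beginning with the hydroxyl oxygen. The bond that attaches O2 to its new carbon appears with C7-O2 measuring 1.93 Å at the transition state, against C7-O2 measuring 1.40 Å at the product end of the path. On this distance, the blind forecast of 1.95 Å for C7-O2 at the transition state came out 0.02 Å too long, which counts as a hit. The bond that O2 is leaving starts from C5-O2 measuring 1.38 Å at the reactant end of the path, and the saddle point has C5-O2 measuring 1.78 Å at the transition state. The forecast of 1.95 Å for C5-O2 came out 0.17 Å too long.

The methoxy oxygen was outside the scope of the committed guesses, and its two distances are given only for completeness of the four-membered ring. The calculation finds that C5-O3 at the transition state, 1.98 Å, is shorter than C7-O3, 2.40 Å. For reference, the departing bond begins as C7-O3 measuring 1.41 Å at the reactant end of the path, and the arriving one ends as C5-O3 measuring 1.39 Å at the product end of the path.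

Distances can be supplemented by an electronic description of each bond. In what follows, by bond order is meant the Wiberg bond order in the IAO basis, by charge the IAO charge, at B3LYP-D3(BJ)/def2-SVP. For the two breaking bonds, the bond order of C5-O2 at the transition state, 0.49, is larger than that of C7-O3, 0.06. For the two forming bonds, the bond order of C7-O2 at the transition state, 0.32, and that of C5-O3, 0.33, are about the same. Expressed as progress, C7-O3 has covered 96% of the way to its product bond order at the transition state, whereas C5-O2 has covered 53% of the way to its product bond order. As to the sequence on the methoxy side, along the path C5-O3 lags behind C7-O3, and along the path the bonds change in one stage. The departing methoxy oxygen carries -0.41 e on O3 at the reactant end of the path and -0.65 e on O3 at the transition state.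

The position of the saddle point along the whole change rests on all four bonds: the four forming and breaking bonds have made 53% of their change in bond order on average. Regarding that position, the blind forecast that the transition state would be central holds: this is a central transition state.

There remain the energies, for which a convention is needed: energies are given in electronic energy at M06-2X/def2-TZVP//B3LYP-D3(BJ)/def2-SVP in the gas phase, unless something else is named, and a barrier is counted from the minimum at the reactant end of the path. The two minima are connected by a reaction energy of -0.6 kcal/mol in electronic energy between the minima at the two ends of the path at M06-2X/def2-TZVP//B3LYP-D3(BJ)/def2-SVP in the gas phase. The climb to the four-membered saddle point is a barrier of 84.2 kcal/mol in electronic energy above the minimum at the reactant end of the path at M06-2X/def2-TZVP//B3LYP-D3(BJ)/def2-SVP in the gas phase. For this quantity, the blind forecast of 45.0 kcal/mol for the barrier in electronic energy above the minimum at the reactant end of the path at M06-2X/def2-TZVP//B3LYP-D3(BJ)/def2-SVP in the gas phase came out 39.2 kcal/mol too low.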